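The reactant `CO[C:8](=[CH2:4])[O:6][CH2:3]/[CH:5]=[CH:2]/c1ccncc1` carries two groups beside its reacting atoms: a methoxy group on C8, which also holds O6 and the methylene end C4, and a pyridine ring on C2, the outer carbon of the alkene C5-C2, which is joined through C3 to O6. The whole step as drawn is `CO[C:8](=[CH2:4])[O:6][CH2:3]/[CH:5]=[CH:2]/c1ccncc1>>CO[C:8]([CH2:4][C@H:2](c1ccncc1)[CH:5]=[CH2:3])=[O:6]`. As drawn, from left to right, this step is a Claisen-type [3,3]-sigmatropic rearrangement of an allyl vinyl or allyl aryl ether, sulfide or amine. C4-C2 forms and O6-C3 breaks. C8-O6 rises to a double bond and C3-C5 rises to a double bond, while C4-C8 drops to a single bond and C5-C2 drops to a single bond. In the product, C8 is the carbonyl carbon of a methyl ester group, and C2 holds the pyridine ring, a hydrogen, C4 and a new vinyl group made of C5 and C3. At the saddle point, the calculation has the reacting atoms in a ring of six atoms, in the chair shape.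

How high does that saddle point stand above the reactant? And how much does the number move when the kind of energy or the level of theory changes? Here the level is ωB97M-V/def2-TZVP//B3LYP-D3(BJ)/def2-SVP in the gas phase, energies are told in electronic energy and a barrier is measured from the reactant at its lowest located minimum, save where something else is named. On that footing the step has a barrier that comes to 25.0 kcal/mol above the reactant at its lowest located minimum, in electronic energy at ωB97M-V/def2-TZVP//B3LYP-D3(BJ)/def2-SVP in the gas phase. With the zero-point term included, the same saddle point comes out at a barrier that comes to 23.5 kcal/mol above the reactant at its lowest located minimum, in electronic energy with zero-point energy at ωB97M-V/def2-TZVP//B3LYP-D3(BJ)/def2-SVP in the gas phase. The next kind of energy brings a barrier that comes to 23.3 kcal/mol above the reactant at its lowest located minimum, in enthalpy at ωB97M-V/def2-TZVP//B3LYP-D3(BJ)/def2-SVP in the gas phase. Harmonic free energy gives a barrier that comes to 24.6 kcal/mol above the reactant at its lowest located minimum, in free energy (harmonic, 1 atm) at ωB97M-V/def2-TZVP//B3LYP-D3(BJ)/def2-SVP in the gas phase. The treatment of the low modes after Grimme gives a barrier that comes to 24.1 kcal/mol above the reactant at its lowest located minimum, in free energy (low modes after Grimme, 1 atm) at ωB97M-V/def2-TZVP//B3LYP-D3(BJ)/def2-SVP in the gas phase. For a dissolved species the standard state of a free energy is a chosen reference concentration, the molar one, and for a gas it is a reference pressure. On the molar standard state the two treatments give a barrier that comes to 24.6 kcal/mol above the reactant at its lowest located minimum, in free energy (harmonic, 1 M) at ωB97M-V/def2-TZVP//B3LYP-D3(BJ)/def2-SVP in the gas phase and a barrier that comes to 24.1 kcal/mol above the reactant at its lowest located minimum, in free energy (low modes after Grimme, 1 M) at ωB97M-V/def2-TZVP//B3LYP-D3(BJ)/def2-SVP in the gas phase.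

Now the level of theory. Across the levels, one set of structures, the saddle point and the minima on both sides as optimised at B3LYP-D3(BJ)/def2-SVP, gives a barrier in electronic energy above the reactant at its lowest located minimum in the gas phase of 19.9 kcal/mol at B3LYP-D3(BJ)/def2-SVP, 26.4 kcal/mol at M06-2X/def2-TZVP, 23.2 kcal/mol at PBE0-D3(BJ)/def2-SVP, 21.5 kcal/mol at PBE0-D3(BJ)/def2-TZVP and 25.0 kcal/mol at ωB97M-V/def2-TZVP. Each of the other levels can then be set against the level of the geometry. Set against B3LYP-D3(BJ)/def2-SVP, M06-2X/def2-TZVP//B3LYP-D3(BJ)/def2-SVP raises the barrier, counted from the reactant at its lowest located minimum, by 6.5 kcal/mol; both barriers are in electronic energy in the gas phase. Set against B3LYP-D3(BJ)/def2-SVP, PBE0-D3(BJ)/def2-SVP//B3LYP-D3(BJ)/def2-SVP raises the barrier, counted from the reactant at its lowest located minimum, by 3.3 kcal/mol; both barriers are in electronic energy in the gas phase. Set against B3LYP-D3(BJ)/def2-SVP, PBE0-D3(BJ)/def2-TZVP//B3LYP-D3(BJ)/def2-SVP raises the barrier, counted from the reactant at its lowest located minimum, by 1.6 kcal/mol; both barriers are in electronic energy in the gas phase.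

The step ends with a reaction energy of -35.8 kcal/mol between the minima at the two ends of the path, in electronic energy at ωB97M-V/def2-TZVP//B3LYP-D3(BJ)/def2-SVP in the gas phase. It also shows a reaction energy of -33.5 kcal/mol between the minima at the two ends of the path, in electronic energy at B3LYP-D3(BJ)/def2-SVP in the gas phase.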